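`FC(F)(F)O/[CH:5]=[CH:3]/[CH2:4][N:9]=[N+:2]=[N-:7]`

The bonds to be made and broken lie among N7, C5, N9 and C4 in this reaction: `FC(F)(F)O/[CH:5]=[CH:3]/[CH2:4][N:9]=[N+:2]=[N-:7]>>FC(F)(F)O[C@@H:5]([N:7]=[N+:2]=[N-:9])[CH:3]=[CH2:4]`. The step drawn here, read from left to right, is a [3,3]-sigmatropic shift of an allylic azide (Winstein rearrangement).

What is the molecule on the left? Its backbone is a chain of three carbons. C4 is a methylene carbon that carries the azide group through N9; N2 is the middle atom of that group, with a formal positive charge, and N7 is its end atom, with a formal negative charge. C4 is joined to C3 by a single bond, and C3 is joined to C5 by a double bond. C5 carries one hydrogen and the oxygen of a trifluoromethoxy group, and this oxygen stands trans to C4 across the double bond as drawn.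

What is the molecule on the right? It is an isomer of the left one. C5 has four different partners: one hydrogen, the trifluoromethoxy oxygen, C3 and N7. It is a stereocentre, drawn in one configuration. C4 is a methylene end, and N9 is the end atom of the azide group, with the formal negative charge.

Which bonds differ between the two sides? N7-C5 is the new bond, and N9-C4 is lost. C4-C3 rises to a double bond, and C3-C5 drops to a single bond.

Each reaction energy is taken between the reactant and the product, each at its lowest located minimum; the energies are electronic, in the gas phase; both levels are run on one set of geometries, from B3LYP-D3(BJ)/def2-SVP. From M06-2X/def2-TZVP to ωB97M-V/def2-TZVP this step's reaction energy goes from -0.7 kcal/mol to -1.8 kcal/mol; the shift is -1.1 kcal/mol. Over 108 counted steps of this class, the shift has a median of -0.7 kcal/mol, eight of ten from -1.0 kcal/mol to -0.1 kcal/mol; this step, one of those counted, lies under that span. On a further step of the class, the class's rule gives that step's reaction energy at ωB97M-V/def2-TZVP as the one at M06-2X/def2-TZVP less 0.7 kcal/mol; 0.6 kcal/mol is the margin, that span's farthest reach from its median; the margin tells how well the one level can stand in for the other in this class, not how accurate either is. For this step the rule yields -0.7 kcal/mol less 0.7 kcal/mol, that is -1.4 kcal/mol; at ωB97M-V/def2-TZVP the calculation gives -1.8 kcal/mol, a gap of 0.4 kcal/mol, inside the margin; a step beyond the span's end nearer the median can still lie inside the margin, which is the span's longer side.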